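`COC(=O)[C@:7]12[C@@H](C(F)(F)F)[C@H](C)[C@H:6]([CH:1]=[CH:4]1)[O:2][C:9]2=O`

C7 carries the ester group and is bonded to the lactone carbonyl carbon C9. Its ring neighbour on the saturated side carries the trifluoromethyl group. C6 carries the lactone oxygen O2, and its saturated neighbour carries a methyl group. C1 and C4 make the alkene that links C6 and C7. I write the step down now: `COC(=O)[C@:7]12[C@@H](C(F)(F)F)[C@H](C)[C@H:6]([CH:1]=[CH:4]1)[O:2][C:9]2=O>>COC(=O)[C:7]1=[CH:4][CH:1]=[CH:6][C@@H](C)[C@@H]1C(F)(F)F.O=[C:9]=[O:2]`.

As drawn, from left to right, this step is a retro-Diels-Alder loss of carbon dioxide from the bicyclic adduct of a 2-pyrone and an alkene.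

I go through the bonds one by one. C7-C9 breaks. C6-O2 breaks. O2-C9 rises to a double bond, and O2 and C9 leave as carbon dioxide. C7-C4 rises to a double bond. C1-C6 rises to a double bond. C4-C1 drops to a single bond. The ring that stays is a six-membered diene carrying the ester group.

How high is the climb? The forecaster reasoned that two bonds would have to lengthen before the new pi system forms. That lengthening should be the cost of the step. It reasoned that the stability of the leaving carbon dioxide and the opening of the bicycle should pay back part of that cost. And the energy of the whole step? The forecaster expected a clear release from three things: a stable carbon dioxide, a diene conjugated to the ester, a relieved bicycle.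

Now I need a number. Unless something else is named, an energy here is an electronic energy at ωB97M-V/def2-TZVP on geometries from B3LYP-D3(BJ)/def2-SVP in the gas phase, and a barrier is counted from the reactant at its lowest located minimum. The calculation gives a barrier of 38.6 kcal/mol in electronic energy above the reactant at its lowest located minimum at ωB97M-V/def2-TZVP//B3LYP-D3(BJ)/def2-SVP in the gas phase. The blind forecast of 28.0 kcal/mol for the barrier in electronic energy above the reactant at its lowest located minimum at ωB97M-V/def2-TZVP//B3LYP-D3(BJ)/def2-SVP in the gas phase was 10.6 kcal/mol too low.

Where does the count start? I move the zero, and the calculation returns a barrier of 38.6 kcal/mol in electronic energy above the minimum at the reactant end of the path at ωB97M-V/def2-TZVP//B3LYP-D3(BJ)/def2-SVP in the gas phase.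

Next I keep the geometries and change the method. Keeping the structures of the saddle point and of the minima on both sides as B3LYP-D3(BJ)/def2-SVP gave them, the barrier in electronic energy above the reactant at its lowest located minimum in the gas phase is 31.7 kcal/mol at B3LYP-D3(BJ)/def2-SVP, 37.9 kcal/mol at M06-2X/6-311+G(d,p), 40.1 kcal/mol at M06-2X/6-31G(d), 38.8 kcal/mol at M06-2X/def2-TZVP and 38.6 kcal/mol at ωB97M-V/def2-TZVP. I take the shifts one at a time. The first basis: going from B3LYP-D3(BJ)/def2-SVP to M06-2X/6-31G(d)//B3LYP-D3(BJ)/def2-SVP, in electronic energy in the gas phase, raises the barrier, counted from the reactant at its lowest located minimum, by 8.4 kcal/mol. The second basis: going from B3LYP-D3(BJ)/def2-SVP to M06-2X/6-311+G(d,p)//B3LYP-D3(BJ)/def2-SVP, in electronic energy in the gas phase, raises the barrier, counted from the reactant at its lowest located minimum, by 6.2 kcal/mol. The third basis: going from B3LYP-D3(BJ)/def2-SVP to M06-2X/def2-TZVP//B3LYP-D3(BJ)/def2-SVP, in electronic energy in the gas phase, raises the barrier, counted from the reactant at its lowest located minimum, by 7.1 kcal/mol.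

Last I surround the molecule with a continuum. Going from the gas phase to a conductor-like polarizable continuum model of acetonitrile at B3LYP-D3(BJ)/def2-SVP, in electronic energy, moves the barrier, counted from the reactant at its lowest located minimum, by 0.9 kcal/mol, which counts as about the same, and going from the gas phase to the SMD (solvation model based on density) continuum model of acetonitrile at B3LYP-D3(BJ)/def2-SVP, in electronic energy, moves the barrier, counted from the reactant at its lowest located minimum, by 0.9 kcal/mol, which counts as about the same. With the other solvent, going from the gas phase to a conductor-like polarizable continuum model of toluene at B3LYP-D3(BJ)/def2-SVP, in electronic energy, moves the barrier, counted from the reactant at its lowest located minimum, by 0.4 kcal/mol, which counts as about the same, and going from the gas phase to the SMD (solvation model based on density) continuum model of toluene at B3LYP-D3(BJ)/def2-SVP, in electronic energy, moves the barrier, counted from the reactant at its lowest located minimum, by 0.3 kcal/mol, which counts as about the same.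

Where does the step lead? The calculation has a reaction energy in electronic energy between the separate, relaxed molecules of the two sides at ωB97M-V/def2-TZVP//B3LYP-D3(BJ)/def2-SVP in the gas phase that comes to -10.5 kcal/mol. The blind forecast of -15.0 kcal/mol for the reaction energy in electronic energy between the separate, relaxed molecules of the two sides at ωB97M-V/def2-TZVP//B3LYP-D3(BJ)/def2-SVP in the gas phase was 4.5 kcal/mol too low. The path has a reaction energy in electronic energy between the minima at the two ends of the path at ωB97M-V/def2-TZVP//B3LYP-D3(BJ)/def2-SVP in the gas phase that comes to -7.4 kcal/mol. I also note a reaction energy in electronic energy between the minima at the two ends of the path at B3LYP-D3(BJ)/def2-SVP in the gas phase that comes to -11.1 kcal/mol.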